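What sits on the reacting atoms of `O=[C:2]=[CH2:6].N#C[C:5]#[CH:7]>>N#C[C:5]1=[CH:7][CH2:6][C:2]1=O`? In the molecule on the left, C2 carries a doubly bonded oxygen, and C6 carries two hydrogens: a methylene end with no other group on it. In the molecule on the right, C5 carries the cyano group, and C7 carries one hydrogen.

The step drawn here, read from left to right, is a [2+2] cycloaddition of a ketene with an alkyne to a cyclobutenone.

How are the two starting molecules built? The ketene `[CH2:6]=[C:2]=O` is a chain of three heavy atoms, with C2 between the oxygen and C6 and double bonds on both sides of C2. The alkyne `[CH:7]#[C:5]C#N` has a triple bond between C5 and C7. The cyano group is attached to C5 through its carbon, and C7 is the end of the chain.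

Which atoms are joined? C6 meets C7, and a new bond forms there. C2 meets C5, and a second new bond forms there. So the methylene end of the ketene goes to the hydrogen-bearing end of the alkyne, and the carbon that bears the oxygen goes to the carbon that bears the cyano group.

What happens to the bonds already present? As drawn, no bond breaks outright. C6-C2 drops to a single bond. C5-C7 is a triple bond on the left and stands as a double bond on the right. The carbon-oxygen double bond of the ketene and the cyano group are drawn the same on both sides.

What does the product look like? The product `N#C[C:5]1=[CH:7][CH2:6][C:2]1=O` has a four-membered ring, running C2, C5, C7, C6 and back to C2. C2 is now a ring carbonyl carbon. Its neighbour C5 bears the cyano group and holds the ring double bond to C7. C7 keeps its one hydrogen, and C6 keeps its two hydrogens as the methylene group between C7 and C2. The cyano group therefore stands on the ring carbon next to the carbonyl carbon. All seven heavy atoms and all three hydrogens of the two molecules are present in this one product.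

A bond's progress is the share made of its change in Wiberg bond order from end to end of the path; the energies, electronic, in the gas phase, at B3LYP-D3(BJ)/def2-SVP, count from the complex of the two partners. This step's barrier is 33.2 kcal/mol and its reaction energy -37.7 kcal/mol. The saddle point in numbers: C6-C7 2.15 Å (bond order 0.38) and C2-C5 2.10 Å (bond order 0.30).

The 39 steps of its class, computed alike, have a median of 42% for how far the two forming bonds have come at the saddle point, and eight of ten lie between 29% and 46%; here it is 34% on the mean: this step lies inside that span. These steps split at their median reaction energy, -40.0 kcal/mol: the more downhill half has its saddle points at a median of 36%, the other half at 45%: in this class the bonds have come less far at the saddle points of the more downhill steps; this step is of the less downhill half. Three classes computed alike, in the order of their median reaction energies, each with that median and with the median of how far the bonds have come at its saddle points: this step's own class, 39 steps: -40.0 kcal/mol, 42%; 70 steps of the kind a ring closure of an alpha-diazoimine to a 1,2,3-triazole: -21.4 kcal/mol, 20%; 182 steps of the kind a loss of carbon monoxide from a pyrrole-2,3-dione to an imidoylketene: +37.8 kcal/mol, 74%. In 0 of every 100 steps of this step's class the bond that stands in C6-C7's place is further along at the saddle point than the one in C2-C5's, in 97 the other way round; in 3 the two are level or no call can be made; for this step no call can be made. A next step of this step's class has 13 points to allow for around the class's median: eight of ten or more of its steps keep within that; less far the more downhill that next step is. At the more reliable ωB97M-V/def2-TZVP the median reaction energy for the loss of carbon monoxide from a pyrrole-2,3-dione to an imidoylketene would be about +29 kcal/mol in place of +37.8 kcal/mol.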